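`CC(=O)OCc1c[cH:6][cH:10][cH:9][c:11]1[O:3][CH2:4][CH:1]=[CH2:2]`

The allyl group is tied through its methylene carbon C4 to O3, and O3 sits on the ring carbon C11. One ring neighbour of C11 is C9, which carries a hydrogen. The other ring neighbour carries the acetoxymethyl group, a methylene arm ending in an acetate ester. At the far end of the allyl group stands C2, the terminal alkene carbon, joined to C1 by the double bond. The step as drawn is `CC(=O)OCc1c[cH:6][cH:10][cH:9][c:11]1[O:3][CH2:4][CH:1]=[CH2:2]>>CC(=O)OCC1=C[CH:6]=[CH:10][C@@H:9]([CH2:2][CH:1]=[CH2:4])[C:11]1=[O:3]`. As drawn, from left to right, this step is a Claisen-type [3,3]-sigmatropic rearrangement of an allyl vinyl or allyl aryl ether, sulfide or amine.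

In the drawing, C9-C2 forms and O3-C4 breaks. C11-O3 rises to a double bond, C4-C1 gains double-bond character, and C1-C2 drops to a single bond. Around the ring, C9-C11 and C9-C10 drop to single bonds and C10-C6 rises to a double bond. The ring of six carbons comes out as a cyclohexadienone. The calculation's transition state has C9, C11, O3, C4, C1 and C2 in a six-membered ring shaped like a boat.

The forecaster reasoned that a boat would cost more than a chair. The forecaster thought that giving up the benzene ring would make the transition state expensive. It expected the barrier to carry both costs. It judged that the step would be about level or mildly uphill, and it concluded that the transition state should be central. The forecaster argued that the bond to the oxygen would break easily while attack on a ring carbon would be hard. It concluded that O3-C4 should change before C9-C2. It assumed one transition state and no intermediate, and it expected a path in one stage.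

Now the path itself. For the numbers, energies are given in electronic energy at B3LYP-D3(BJ)/def2-SVP in the gas phase, unless something else is named, and a barrier is counted from the minimum at the reactant end of the path. Also, by bond order is meant the Wiberg bond order in the IAO basis. The atoms to watch are O3, C4, C9 and C2. In the calculation, at 25% of the stretch of the path in which the bonds change the electronic energy at B3LYP-D3(BJ)/def2-SVP in the gas phase is 27.4 kcal/mol above the minimum at the reactant end of the path, with C9-C2 at 2.59 Å (bond order 0.09), O3-C4 at 1.88 Å (0.58).

Where does the transition state lie? The transition state lies at 56% of the stretch of the path in which the bonds change. The blind forecast that the transition state would be central holds: judged by how far the bond changes have come at the transition state, 57% on average (under 40% early, over 60% late), the transition state is central; the per cent of the stretch says where it lies on the way, which is another measure. Looking again at C9-C2 and O3-C4, at 56% of the stretch of the path in which the bonds change the electronic energy at B3LYP-D3(BJ)/def2-SVP in the gas phase is 34.8 kcal/mol above the minimum at the reactant end of the path, with C9-C2 at 2.27 Å (bond order 0.35), O3-C4 at 2.27 Å (0.21). The point at 56% of that stretch is not the path's end: its energy stands 24.4 kcal/mol above the minimum at the product end of the path. The step comes with a 10.4 kcal/mol reaction energy in electronic energy between the minima at the two ends of the path at B3LYP-D3(BJ)/def2-SVP in the gas phase.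

How high is the climb? The calculation gives a barrier in electronic energy above the minimum at the reactant end of the path at ωB97M-V/def2-TZVP//B3LYP-D3(BJ)/def2-SVP in the gas phase that comes to 42.6 kcal/mol. Next to it stands a barrier in electronic energy above the minimum at the reactant end of the path at B3LYP-D3(BJ)/def2-SVP in the gas phase that comes to 34.8 kcal/mol. The blind forecast of 37.0 kcal/mol for the barrier in electronic energy above the minimum at the reactant end of the path at B3LYP-D3(BJ)/def2-SVP in the gas phase was 2.2 kcal/mol too high.

Do the two bonds change in one go or one after the other? The blind forecast that O3-C4 would change before C9-C2 along the path holds: along the path C9-C2 lags behind O3-C4. O3-C4 reaches half of its change at 33% of the stretch of the path in which the bonds change, and C9-C2 reaches half of its change at 65% of that stretch. The blind forecast that the path would run in one stage holds: the path runs in one stage.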